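The step runs `C=[C:6]=[C:3]([C:8]#N)[OH:2]>>[H]/[O+:2]=[C-:3]\[C:6](=C)[C:8]#N`. Sorted by what happens to the bonds, this step stands with steps that start from one molecule, from a public data set, recomputed at one level, in which likewise a carbon-carbon bond forms, a carbon-carbon bond breaks, a carbon-oxygen single bond becomes a double bond and a carbon-carbon double bond becomes a single bond. For the class it counts which bonds change and which of them share an atom, nothing else in the molecule; no member has more than 10 non-hydrogen atoms.

One bond has to be made and one broken: C8-C6 forms and C3-C8 breaks. C8 is the carbon of the cyano group, so that group passes from C3 to C6. The reactant is a chain of three carbons joined by two adjacent double bonds. At one end of the chain stands a methylene carbon, in the middle stands C6, which bears no hydrogen and no other group, and at the other end stands C3. C3 carries the hydroxyl group through O2 and the cyano group through C8. In the same step C3-O2 rises to a double bond and C3-C6 drops to a single bond. At the saddle point three of the four labelled atoms form a ring, and the other labelled atom lies outside it. In the product C6 has three neighbours: C8, C3 and the methylene carbon, to which it is double-bonded. C3 has two neighbours, O2 and C6, and is drawn with a formal negative charge. O2 bears its hydrogen and is drawn with a formal positive charge.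

In this class one molecule passes through the saddle point; level, geometries and harmonic frequencies: B3LYP-D3(BJ)/def2-SVP, gas phase; both barriers count from the minimum at the reactant end of the path. Vibrations keep half a quantum each even at absolute zero: the zero-point energy; its change on the way to the saddle point goes into the barrier. This step has an electronic barrier of 61.6 kcal/mol; with zero-point energy it stands at 59.9 kcal/mol: a correction of -1.7 kcal/mol. 65 steps of the class are counted: their median correction is -1.9 kcal/mol, and four of five run from -2.5 kcal/mol to -1.4 kcal/mol; this step's correction lies inside that range. The rule to carry over: electronic barrier less 1.9 kcal/mol gives the barrier with zero-point energy, within 0.6 kcal/mol for at least four in five counted steps. Tried on this step: 61.6 kcal/mol with 1.9 kcal/mol taken off comes to 59.7 kcal/mol; the calculation gives 59.9 kcal/mol: 0.2 kcal/mol off, inside the margin.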